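Which orientation of the addition of `[N-]=[N+]=Cc1ccc(Cl)cc1` to `C#CC(OC)OC` has the lower barrier, and by how much?

In `Clc1ccc([CH:4]=[N+:5]=[N-:7])cc1` the carbon C4 bears a hydrogen and a para-chlorophenyl ring and is double-bonded to N5. N5 is double-bonded in turn to the terminal nitrogen N7, with a formal positive charge on N5 and a formal negative charge on N7. In `COC(OC)[C:9]#[CH:8]` the triple bond C8-C9 ends at C8 in a hydrogen, while C9 bears the acetal carbon with its two methoxy groups.

Each orientation forms two new bonds and closes a ring of five atoms. On the substituted carbon at nitrogen path, C4-C8 and N7-C9 form: `Clc1ccc([CH:4]=[N+:5]=[N-:7])cc1.COC(OC)[C:9]#[CH:8]>>COC(OC)[C:9]1=[CH:8][C@@H:4](c2ccc(Cl)cc2)[N:5]=[N:7]1`. On the substituted carbon at carbon path, C4-C9 and N7-C8 form: `Clc1ccc([CH:4]=[N+:5]=[N-:7])cc1.COC(OC)[C:9]#[CH:8]>>COC(OC)[C:9]1=[CH:8][N:7]=[N:5][C@H:4]1c1ccc(Cl)cc1`. In both products the triple bond C8-C9 becomes a double bond, and C4-N5 drops to a single bond.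

The forecaster reasoned that the largest lobe of the filled dipole orbital would sit on C4. It reasoned that the empty alkyne orbital would have its larger coefficient on C8. The forecaster argued that C4 should pair with C8 and N7 with C9. The forecaster thought that the aryl ring on C4 and the acetal group on C9 would get in each other's way if C4 met C9. The forecaster expected that the substituted carbon at nitrogen path would have the lower barrier.

Unless the sentence names something else, read every energy as electronic energy at ωB97M-V/def2-TZVP on geometries from B3LYP-D3(BJ)/def2-SVP in the gas phase and every barrier as measured from the separated molecules. On the barriers, the blind forecast that the substituted carbon at nitrogen path would have the lower barrier does not hold: the barrier in electronic energy above the separated molecules at ωB97M-V/def2-TZVP//B3LYP-D3(BJ)/def2-SVP in the gas phase on the substituted carbon at nitrogen path, 14.7 kcal/mol, and that on the substituted carbon at carbon path, 14.1 kcal/mol, are about the same.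

The next question is the geometry of the two saddle points. By bond order is meant the Wiberg bond order in the IAO basis, by charge the IAO charge, at B3LYP-D3(BJ)/def2-SVP. At each transition state the reacting atoms form a ring of five atoms. The path joining C4 to C8 has C4-C8 at 2.22 Å and N7-C9 at 2.29 Å at the transition state of the substituted carbon at nitrogen path. The path joining C4 to C9 has C4-C9 at 2.26 Å and N7-C8 at 2.25 Å at the transition state of the substituted carbon at carbon path. As for the position of these saddle points along the paths, the transition state is early in both paths.

Set side by side, the barrier in electronic energy above the separated molecules at ωB97M-V/def2-TZVP//B3LYP-D3(BJ)/def2-SVP in the gas phase of the substituted carbon at carbon path and that of the substituted carbon at nitrogen path lie 0.6 kcal/mol apart, which counts as about the same. As to which orientation the barriers single out, the substituted carbon at carbon path and the substituted carbon at nitrogen path lie too close to name a winner.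

The charges at the saddle points come next, beginning with the two atoms of the dipole: the two paths are about the same in the charge on C4 and the charge on N7, all at the transition state. On the alkyne carbons, the path joining C4 to C8 shows a charge of -0.23 e on C8 at the transition state of the substituted carbon at nitrogen path and a charge of -0.08 e on C9. The path joining C4 to C9 shows a charge of -0.23 e on C8 at the transition state of the substituted carbon at carbon path and a charge of -0.08 e on C9.

The products differ in the neighbour of the acetal-bearing carbon: in `COC(OC)[C:9]1=[CH:8][C@@H:4](c2ccc(Cl)cc2)[N:5]=[N:7]1` C9 is bonded to N7, and in `COC(OC)[C:9]1=[CH:8][N:7]=[N:5][C@H:4]1c1ccc(Cl)cc1` C9 is bonded to C4. For these two products, the reaction energy in electronic energy between the separate, relaxed molecules of the two sides at ωB97M-V/def2-TZVP//B3LYP-D3(BJ)/def2-SVP in the gas phase on the substituted carbon at carbon path, -57.1 kcal/mol, is lower than that on the substituted carbon at nitrogen path, -54.6 kcal/mol.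

A second pair of barriers completes the answer: the barrier in electronic energy above the separated molecules at B3LYP-D3(BJ)/def2-SVP in the gas phase on the substituted carbon at carbon path, 9.9 kcal/mol, is lower than that on the substituted carbon at nitrogen path, 11.4 kcal/mol.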